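What barrier does the step `C/[CH:9]=[CH:1]/[CH2:8][CH2:4]/[CH:3]=[CH:5]/c1ccc(Cl)cc1>>C[C@@H:9]([CH:1]=[CH2:8])[C@H:5](c1ccc(Cl)cc1)[CH:3]=[CH2:4]` have, and what does its transition state look like?

The forecaster could see the structures, the bonds that change, the level and the medium, and it could see no number of the calculation. The reactant is an open chain. C9 carries a methyl group and is double-bonded to C1, C1 is joined to C8, C8 to C4 and C4 to C3, and C3 is double-bonded to C5, which carries the para-chlorophenyl ring. Read from left to right, C9-C5 forms and C8-C4 breaks. C1-C8 and C4-C3 each rise to a double bond, and C9-C1 and C3-C5 each drop to a single bond. The product therefore has two vinyl groups, one on C9 and one on C5, and these two carbons keep the methyl group and the ring. The reacting atoms form a ring of six atoms in the boat form.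

As drawn, from left to right, this step is a Cope rearrangement.

The forecaster reasoned that a boat ring would suffer from eclipsing and from a poor interaction between the central carbons. It reasoned that the step would give up a conjugated alkene and an internal alkene for two terminal vinyl groups. Both costs should push the barrier above that of the unsubstituted parent. The forecaster expected the forming bond C9-C5 to stay long at the transition state because it would join two substituted carbons. It expected the aryl group on C5 to take up partial radical character. Bond making should then trail bond breaking, and C8-C4 should already be stretched considerably at the transition state. The transition state as a whole should sit centrally between the two extremes.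

Now the energies. Energies are given in electronic energy at ωB97M-V/def2-TZVP//B3LYP-D3(BJ)/def2-SVP in the gas phase and a barrier is counted from the reactant at its lowest located minimum, unless something else is named. Between the two ends of the path lies a reaction energy that comes to 5.0 kcal/mol in electronic energy between the reactant and the product, each at its lowest located minimum at ωB97M-V/def2-TZVP//B3LYP-D3(BJ)/def2-SVP in the gas phase. On the geometries optimised at B3LYP-D3(BJ)/def2-SVP, the saddle point's and those of the minima on both sides, the barrier in electronic energy above the reactant at its lowest located minimum in the gas phase comes to 39.5 kcal/mol at B3LYP-D3(BJ)/def2-SVP, 39.9 kcal/mol at B3LYP-D3(BJ)/6-31G(d), 44.9 kcal/mol at M06-2X/6-311+G(d,p), 42.9 kcal/mol at PBE0-D3(BJ)/def2-TZVP and 47.5 kcal/mol at ωB97M-V/def2-TZVP. The blind forecast of 44.0 kcal/mol for the barrier in electronic energy above the reactant at its lowest located minimum at ωB97M-V/def2-TZVP//B3LYP-D3(BJ)/def2-SVP in the gas phase turned out 3.5 kcal/mol too low.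

Next comes the saddle point itself. The path runs in one stage, and the saddle point has a single imaginary frequency of 373i cm-1. The bond that breaks starts as C8-C4 at 1.55 Å at the reactant end of the path, then stands as C8-C4 at 2.43 Å at the transition state. The forecast of 2.15 Å for C8-C4 turned out 0.28 Å too short. The new bond appears as C9-C5 at 2.34 Å, then as C9-C5 at 1.57 Å at the product end of the path. The blind forecast of 2.45 Å for C9-C5 at the transition state turned out 0.11 Å too long, which counts as a hit. Of the stretching of the two forming and breaking bonds in the imaginary mode, C9-C5 makes up 48%.

How far have the bonds come at that point? By bond order is meant the Wiberg bond order in the IAO basis, by charge the IAO charge, at B3LYP-D3(BJ)/def2-SVP. The two bonds drawn as forming and breaking appear as C9-C5 with a bond order of 0.34 at the transition state and C8-C4 with a bond order of 0.27. Elsewhere in the ring stand C1-C8 with a bond order of 1.55 and C4-C3 with a bond order of 1.58. The ring also holds C9-C1 with a bond order of 1.41 and C3-C5 with a bond order of 1.36. C9-C5 has made 36% of its change in bond order, and C8-C4 has made 73% of its change in bond order. Along the path C8-C4 changes before C9-C5. The structure has a synchronicity of 0.66 at the transition state. The two forming and breaking bonds have made 54% of their change in bond order on average at the transition state. The blind forecast that the transition state would be central holds: this is a central transition state.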